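`Cl[B:1](Cl)[CH2:8]/[CH:4]=[CH:9]/Cc1ccccc1`

How high is the barrier of this step, when a single saddle point seems to carry several numbers?

Start with the drawing. B1 carries two chlorine atoms and is joined to the methylene carbon C8. C8 is joined to C4, C4 is joined to C9 by a double bond, and C9 bears a benzyl group. The step is drawn as `Cl[B:1](Cl)[CH2:8]/[CH:4]=[CH:9]/Cc1ccccc1>>Cl[B:1](Cl)[C@H:9](Cc1ccccc1)[CH:4]=[CH2:8]`. B1-C9 forms and B1-C8 breaks, while C8-C4 rises to a double bond and C4-C9 drops to a single bond. The step drawn here, read from left to right, is a 1,3-borotropic shift of an allylboron compound.

Working from the structures alone, the forecaster reasoned that the chlorine lone pairs would donate into the empty boron orbital. That should weaken the interaction of boron with the alkene pi bond and should raise the barrier above that of a boron bearing only alkyl groups. The forecaster thought a cyclic handover of the sigma bond would keep the barrier within bounds. For the reaction energy, the forecaster argued that turning an internal trans double bond into a terminal one would cost stability. It expected a small gain from boron moving to a secondary carbon, but that premise is mistaken, since boron normally prefers the less substituted carbon. The forecaster judged the alkene cost to be the stronger effect, and it expected the product to lie slightly above the reactant.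

Now for the energies. What follows is electronic energy at ωB97M-V/def2-TZVP on geometries from B3LYP-D3(BJ)/def2-SVP in the gas phase wherever nothing else is named, with each barrier counted from the reactant at its lowest located minimum. The calculation gives a 21.0 kcal/mol barrier in electronic energy above the reactant at its lowest located minimum at ωB97M-V/def2-TZVP//B3LYP-D3(BJ)/def2-SVP in the gas phase. The blind forecast of 16.0 kcal/mol for the barrier in electronic energy above the reactant at its lowest located minimum at ωB97M-V/def2-TZVP//B3LYP-D3(BJ)/def2-SVP in the gas phase lies 5.0 kcal/mol under the calculated value.

That figure is only one kind of energy, so let us walk through the others. Zero-point energy enters with a 20.7 kcal/mol barrier in electronic energy with zero-point energy above the reactant at its lowest located minimum at ωB97M-V/def2-TZVP//B3LYP-D3(BJ)/def2-SVP in the gas phase. Enthalpy brings a 20.1 kcal/mol barrier in enthalpy above the reactant at its lowest located minimum at ωB97M-V/def2-TZVP//B3LYP-D3(BJ)/def2-SVP in the gas phase. The harmonic treatment of free energy yields a 22.9 kcal/mol barrier in free energy (harmonic, 1 atm) above the reactant at its lowest located minimum at ωB97M-V/def2-TZVP//B3LYP-D3(BJ)/def2-SVP in the gas phase. The standard state of a dissolved species fixes the concentration at which its free energy is quoted. On the molar scale this saddle point carries a 22.9 kcal/mol barrier in free energy (harmonic, 1 M) above the reactant at its lowest located minimum at ωB97M-V/def2-TZVP//B3LYP-D3(BJ)/def2-SVP in the gas phase. Treating the low modes after Grimme gives a 21.8 kcal/mol barrier in free energy (low modes after Grimme, 1 atm) above the reactant at its lowest located minimum at ωB97M-V/def2-TZVP//B3LYP-D3(BJ)/def2-SVP in the gas phase. The molar version of that treatment has a 21.8 kcal/mol barrier in free energy (low modes after Grimme, 1 M) above the reactant at its lowest located minimum at ωB97M-V/def2-TZVP//B3LYP-D3(BJ)/def2-SVP in the gas phase.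

Next, keep the geometries and change the method: with the saddle point and the minima on both sides kept as optimised at B3LYP-D3(BJ)/def2-SVP, the barrier in electronic energy above the reactant at its lowest located minimum in the gas phase comes to 23.6 kcal/mol at B3LYP-D3(BJ)/def2-SVP, 19.6 kcal/mol at M06-2X/def2-TZVP, 18.1 kcal/mol at PBE0-D3(BJ)/def2-SVP and 21.0 kcal/mol at ωB97M-V/def2-TZVP. Set against the method that made the geometries, in electronic energy in the gas phase, the change from B3LYP-D3(BJ)/def2-SVP to M06-2X/def2-TZVP//B3LYP-D3(BJ)/def2-SVP lowers the barrier, counted from the reactant at its lowest located minimum, by 4.0 kcal/mol. In electronic energy in the gas phase, the change from B3LYP-D3(BJ)/def2-SVP to PBE0-D3(BJ)/def2-SVP//B3LYP-D3(BJ)/def2-SVP lowers the barrier, counted from the reactant at its lowest located minimum, by 5.5 kcal/mol.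

Finally, where does the step lead? This step has a reaction energy in electronic energy between the minima at the two ends of the path at ωB97M-V/def2-TZVP//B3LYP-D3(BJ)/def2-SVP in the gas phase that comes to 1.7 kcal/mol. The geometry method yields a reaction energy in electronic energy between the minima at the two ends of the path at B3LYP-D3(BJ)/def2-SVP in the gas phase that comes to 2.0 kcal/mol. The two sides show a reaction energy in electronic energy between the separate, relaxed molecules of the two sides at ωB97M-V/def2-TZVP//B3LYP-D3(BJ)/def2-SVP in the gas phase that comes to 1.6 kcal/mol. The blind forecast of 2.0 kcal/mol for the reaction energy in electronic energy between the separate, relaxed molecules of the two sides at ωB97M-V/def2-TZVP//B3LYP-D3(BJ)/def2-SVP in the gas phase lies 0.4 kcal/mol over the calculated value and counts as a hit.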